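The forecaster reasoned that the hydroxyl hydrogen would have to reach over to the exocyclic carbon while a second hydrogen shifts onto the ring carbon beside a breaking ring bond. It pictured a cramped cyclic relay of hydrogens, which it thought should be costly for a neutral closed-shell molecule. The forecaster expected the product to lie below the reactant, but it thought that this driving force would do little for the barrier.

What do the structures themselves show? The reactant is `CC[CH2:3][C@H:5]1C[C@H:9]1[OH:8]` and the product is `CC[CH2:3][CH2:5]C[CH:9]=[O:8]`. O8-H8 breaks and C3-H8 forms. C3-H3 breaks and C5-H3 forms. The ring bond C5-C9 breaks, and C9-O8 rises to a double bond. The reacting atoms form a ring of six atoms at the transition state.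

What did the forecaster expect of the geometry at the saddle point? It expected both hydrogen transfers to be partly advanced. The forecaster guessed that the bond from the exocyclic carbon to its departing hydrogen would be stretched, and that the oxygen-hydrogen bond would be stretched somewhat less. The forecaster concluded that the geometry would look like neither side, so it guessed a central transition state.

Where do the atoms stand in the calculation? In the reactant the calculation gives O8-H8 measuring 0.98 Å in the reactant as the data set optimised it, C3-H3 measuring 1.10 Å and C5-C9 measuring 1.52 Å. The saddle point shows C3-H8 at 1.71 Å and C5-H3 at 1.32 Å and O8-H8 at 1.06 Å and C5-C9 at 2.06 Å and C3-H3 at 1.31 Å at the transition state. The calculation also gives a single imaginary frequency of 1447i cm-1 for this structure.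

How far has each bond changed? A word on the quantities used: the charges are IAO charges and the bond orders are of Wiberg's kind, in the IAO basis, at B3LYP-D3(BJ)/def2-SVP on the data set's geometries. On the two breaking bonds around the ring carbon and its neighbour: C5-C9 has made 51% of its change in bond order at the transition state, and C3-H3 has made 50% of its change in bond order. On the hydrogen arriving at C5: C5-H3 has made 43% of its change in bond order. On the hydroxyl hydrogen: O8-H8 has made 21% of its change in bond order, and C3-H8 has made 19% of its change in bond order. The calculation finds that on average the several forming and breaking bonds stand at 37% of their change in bond order.

How high is the barrier? For the energies, barriers are counted from the reactant as the data set optimised it; unless something else is named they are given in enthalpy, in the gas phase, at B97-D3/def2-mSVP. The energies at B97-D3/def2-mSVP are those of the data set of Grambow, Pattanaik and Green; the set checked that the motion of the imaginary mode fits the bonds that change and reports no path followed down from the saddle point; bond orders, charges and any energy named at B3LYP-D3(BJ)/def2-SVP are ours, on the data set's geometries. The calculation gives a barrier of 71.0 kcal/mol in enthalpy at B97-D3/def2-mSVP in the gas phase (above the reactant as the data set optimised it). For the two sides it gives a reaction energy of -24.2 kcal/mol in enthalpy at B97-D3/def2-mSVP in the gas phase (between the two sides as the data set optimised them). For the way back it gives a 95.2 kcal/mol reverse barrier in enthalpy at B97-D3/def2-mSVP in the gas phase (above the product as the data set optimised it).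

What became of each guess? On the height: the blind forecast of 66.0 kcal/mol for the barrier in enthalpy at B97-D3/def2-mSVP in the gas phase (above the reactant as the data set optimised it) came out 5.0 kcal/mol too low. On the hydrogen leaving C3: the blind forecast of 1.40 Å for C3-H3 at the transition state came out 0.09 Å too long, which counts as a hit. On the hydroxyl hydrogen: the forecast of 1.30 Å for O8-H8 came out 0.24 Å too long. On the look of the saddle point: the blind forecast that the transition state would be central does not hold: this is an early transition state.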